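`COC/[CH:1]=[CH:7]/[CH:3]=[CH:4]/C.c1coc([CH:8]=[O:6])n1`

Start with the ring of six reacting atoms in which the bonds change: C1, C7, C3, C4, O6 and C8. Here is the step as drawn: `COC/[CH:1]=[CH:7]/[CH:3]=[CH:4]/C.c1coc([CH:8]=[O:6])n1>>COC[C@H:1]1[CH:7]=[CH:3][C@@H:4](C)[O:6][C@H:8]1c1ncco1`. As drawn, from left to right, this step is a hetero-Diels-Alder reaction of a diene with a heterodienophile.

Walk round that ring with me. C1 carries the methoxymethyl group, C4 carries the methyl group, and C8 is the aldehyde carbon, joined to the five-membered heterocycle. What has to happen? Two bonds form: C1-C8 and C4-O6. C1-C7 drops to a single bond, C3-C4 drops to a single bond and C8-O6 drops to a single bond, while C7-C3 rises to a double bond. The product is a six-membered ring holding one oxygen, O6, with a double bond between C7 and C3. The transition state is endo.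

Now, how high is the barrier of this step? You will meet several correct numbers for one and the same saddle point. From where does each one count, and what does each level of theory make of it?

We need a convention before any energy: the setting, unless another is named: electronic energy, ωB97M-V/def2-TZVP//B3LYP-D3(BJ)/def2-SVP, the gas phase, with a barrier measured from the separated molecules. For this saddle point the calculation finds a barrier that comes to 17.1 kcal/mol in electronic energy above the separated molecules at ωB97M-V/def2-TZVP//B3LYP-D3(BJ)/def2-SVP in the gas phase. Is that the only possible starting point? The two partners also form a complex, and that gives you a second zero. The same saddle point also carries a barrier that comes to 21.5 kcal/mol in electronic energy above the complex of the two partners at ωB97M-V/def2-TZVP//B3LYP-D3(BJ)/def2-SVP in the gas phase.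

How far apart do the two zeros lie? Go to the level on which the geometries were optimised. Counted from the complex of the two partners the barrier in electronic energy at B3LYP-D3(BJ)/def2-SVP in the gas phase is 7.1 kcal/mol higher than counted from the separated molecules. One caution: in a basis of this size each partner borrows the other's basis functions once the two are close, which lowers the complex and the transition state by a few kcal/mol against the separated molecules (basis-set superposition).

Now leave the zero alone and keep the geometries. What happens when you change only the level? On the geometries optimised at B3LYP-D3(BJ)/def2-SVP, the saddle point's and those of the minima on both sides, the barrier in electronic energy above the separated molecules in the gas phase comes to 12.0 kcal/mol at B3LYP-D3(BJ)/def2-SVP, 24.3 kcal/mol at B3LYP/6-31G(d), 17.5 kcal/mol at M06-2X/def2-TZVP, 20.0 kcal/mol at ωB97X-D/def2-TZVP and 17.1 kcal/mol at ωB97M-V/def2-TZVP. Take the shifts one at a time. Set against B3LYP-D3(BJ)/def2-SVP, B3LYP/6-31G(d)//B3LYP-D3(BJ)/def2-SVP raises the barrier, counted from the separated molecules, by 12.3 kcal/mol; both barriers are in electronic energy in the gas phase. Set against B3LYP-D3(BJ)/def2-SVP, M06-2X/def2-TZVP//B3LYP-D3(BJ)/def2-SVP raises the barrier, counted from the separated molecules, by 5.5 kcal/mol; both barriers are in electronic energy in the gas phase. And the third? Set against B3LYP-D3(BJ)/def2-SVP, ωB97X-D/def2-TZVP//B3LYP-D3(BJ)/def2-SVP raises the barrier, counted from the separated molecules, by 8.0 kcal/mol; both barriers are in electronic energy in the gas phase.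

Where does the step lead? The path ends with a -21.5 kcal/mol reaction energy in electronic energy between the minima at the two ends of the path at ωB97M-V/def2-TZVP//B3LYP-D3(BJ)/def2-SVP in the gas phase. The geometry's own level shows a -17.2 kcal/mol reaction energy in electronic energy between the minima at the two ends of the path at B3LYP-D3(BJ)/def2-SVP in the gas phase.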